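Student: What does "the barrier" of this step mean, and how high is it?

Tutor: Start with the drawing: `c1ccc([N-:4][N+:8]#[CH:7])cc1.C[C:2]#[C:6]Br>>C[c:2]1[n:4](-c2ccccc2)[n:8][cH:7][c:6]1Br`. On the left, C7 carries only a hydrogen, N4 carries the phenyl group, and N8 stands between them. In the other molecule, C6 carries the bromine and C2 carries the methyl group. The nitrogen with the phenyl group has to join the carbon with the methyl group, and the carbon with the hydrogen has to join the carbon with the bromine. Two bonds form, C7-C6 and N4-C2. The product holds a ring of five atoms, with the phenyl group on N4, the methyl group on C2 and the bromine on C6. The step drawn here, read from left to right, is a 1,3-dipolar cycloaddition of a nitrile imine to an alkyne.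

What could one say before any number? The forecaster reasoned that the nitrile imine was a high-energy dipole with little stabilisation of its own. It expected the alkyne to be reasonably activated by its bromine. The forecaster thought that bending the dipole and the alkyne should cost modest energy. For the reaction energy, the forecaster reasoned that two pi bonds would give way to two strong single bonds. It expected the new ring to push the energy further downhill.

Now to the numbers. Energies are given in electronic energy at ωB97M-V/def2-TZVP//B3LYP-D3(BJ)/def2-SVP in the gas phase and a barrier is counted from the separated molecules, unless something else is named. For this saddle point the calculation arrives at a barrier that comes to 9.2 kcal/mol above the separated molecules, in electronic energy at ωB97M-V/def2-TZVP//B3LYP-D3(BJ)/def2-SVP in the gas phase. As to the height, the blind forecast of 13.0 kcal/mol for the barrier in electronic energy above the separated molecules at ωB97M-V/def2-TZVP//B3LYP-D3(BJ)/def2-SVP in the gas phase came out 3.8 kcal/mol too high.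

That is one answer to your question, and the count can begin elsewhere. The two partners form a complex at the reactant end of the path, and that minimum yields a barrier that comes to 13.9 kcal/mol above the complex of the two partners, in electronic energy at ωB97M-V/def2-TZVP//B3LYP-D3(BJ)/def2-SVP in the gas phase. The same question can be put at the level of the geometry. There, counted from the complex of the two partners the barrier in electronic energy at B3LYP-D3(BJ)/def2-SVP in the gas phase is 6.1 kcal/mol higher than counted from the separated molecules. One caution: in a basis of this size each partner borrows the other's basis functions once the two are close, which lowers the complex and the transition state by a few kcal/mol against the separated molecules (basis-set superposition).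

The second thing that can change is the method, on one fixed set of structures. Hold the geometries still and recompute the energies, and one set of structures, the saddle point and the minima on both sides as optimised at B3LYP-D3(BJ)/def2-SVP, gives a barrier in electronic energy above the separated molecules in the gas phase of 5.7 kcal/mol at B3LYP-D3(BJ)/def2-SVP, 10.8 kcal/mol at B3LYP/6-31G(d), 7.4 kcal/mol at B3LYP-D3(BJ)/def2-TZVP, 7.2 kcal/mol at M06-2X/6-31G(d) and 9.2 kcal/mol at ωB97M-V/def2-TZVP. Take the shifts one at a time. With B3LYP-D3(BJ)/def2-SVP as the reference, B3LYP/6-31G(d)//B3LYP-D3(BJ)/def2-SVP gives a barrier, counted from the separated molecules, that is 5.1 kcal/mol higher, in electronic energy in the gas phase. Then, with B3LYP-D3(BJ)/def2-SVP as the reference, B3LYP-D3(BJ)/def2-TZVP//B3LYP-D3(BJ)/def2-SVP gives a barrier, counted from the separated molecules, that is 1.7 kcal/mol higher, in electronic energy in the gas phase. Last of the three, with B3LYP-D3(BJ)/def2-SVP as the reference, M06-2X/6-31G(d)//B3LYP-D3(BJ)/def2-SVP gives a barrier, counted from the separated molecules, that is 1.5 kcal/mol higher, in electronic energy in the gas phase.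

Finally, where does the step lead? The path ends at a reaction energy that comes to -108.4 kcal/mol between the minima at the two ends of the path, in electronic energy at ωB97M-V/def2-TZVP//B3LYP-D3(BJ)/def2-SVP in the gas phase. The same two minima give a reaction energy that comes to -103.6 kcal/mol between the minima at the two ends of the path, in electronic energy at B3LYP-D3(BJ)/def2-SVP in the gas phase. The two sides give a reaction energy that comes to -113.1 kcal/mol between the separate, relaxed molecules of the two sides, in electronic energy at ωB97M-V/def2-TZVP//B3LYP-D3(BJ)/def2-SVP in the gas phase. The blind forecast of -78.0 kcal/mol for the reaction energy in electronic energy between the separate, relaxed molecules of the two sides at ωB97M-V/def2-TZVP//B3LYP-D3(BJ)/def2-SVP in the gas phase came out 35.1 kcal/mol too high.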